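`[CH3:3][OH:4].COc1ccc([C@@H](C)[CH:9]=[O:1])cc1>>[CH2:3]=[O:4].COc1ccc([C@@H](C)[CH2:9][OH:1])cc1`

`[CH3:3][OH:4].C[C@H](c1ccoc1)[CH:9]=[O:1]>>[CH2:3]=[O:4].C[C@H](c1ccoc1)[CH2:9][OH:1]`

Read from left to right, both reactions drawn here are of one class: each is an uncatalysed transfer of two hydrogens from an alcohol to a carbonyl group.

Both reactions share one partner, methanol, and one reacting unit in the other partner, the aldehyde carbon C9 with its oxygen O1. In the 4-methoxyphenyl member and the 3-furyl member alike, H3 passes from C3 of methanol to C9, and H4 passes from O4 to O1. H3-C9 and H4-O1 form; H3-C3 and O4-H4 break. C3-O4 rises to a double bond, and C9-O1 drops to a single bond. Methanol ends as formaldehyde. Each aldehyde ends as a primary alcohol, with C9 carrying the former H3 and O1 carrying the former H4. C9 is bonded to a carbon that also bears a methyl group and a hydrogen, and that carbon takes no part in the bond changes. It carries the one group that differs between the two members. In the 4-methoxyphenyl member this group is a benzene ring with a methoxy group para to the point of attachment. In the 3-furyl member it is a furan ring of five atoms, one of them oxygen, attached through a ring carbon that is not bonded to the ring oxygen. Neither ring is bonded to a reacting atom: one carbon separates it from C9.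

A gap is called only where it is larger than 1.0 kcal/mol; the level B3LYP-D3(BJ)/def2-SVP and the gas phase hold for every barrier here; both kinds of energy rest on the geometries computed at B3LYP-D3(BJ)/def2-SVP, and the harmonic frequencies are computed there too; a barrier means, for both members, the height above the separated molecules; a zero-point-corrected energy holds the electronic energy and the zero-point energy of the harmonic vibrations.

In electronic energy the barrier is 22.0 kcal/mol for the 4-methoxyphenyl member and 20.9 kcal/mol for the 3-furyl member; between the two lies a gap of 1.1 kcal/mol, the 3-furyl member being the lower.

For the 4-methoxyphenyl member the barrier in the zero-point-corrected energy is 19.7 kcal/mol, for the 3-furyl member it is 18.8 kcal/mol, a gap of 0.9 kcal/mol: too close to call.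

Going from electronic energy to the zero-point-corrected energy, the barrier of the 4-methoxyphenyl member moves by -2.3 kcal/mol, that of the 3-furyl member by -2.1 kcal/mol; the gap between the two, counted as the 3-furyl member's barrier less the 4-methoxyphenyl member's, changes from -1.1 kcal/mol to -0.9 kcal/mol, by 0.2 kcal/mol.

For the 250 pairs counted in this class, which 226 reactions make up, a single barrier moves by a median of 2.5 kcal/mol, the gap of a pair by a median of 0.2 kcal/mol, signs left aside; eight of ten gaps keep within 0.3 kcal/mol; 136 of the pairs have a gap that is called in electronic energy: in the zero-point-corrected energy the order is kept in 118 of these, turned round in none and too close to call in 18; the count holds this pair too.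

If a further pair of this class is in question, the gap in the zero-point-corrected energy is usually found within 0.3 kcal/mol of the gap in electronic energy; a single barrier is another matter: its median move, 2.5 kcal/mol, is at least twice the gap's, 0.2 kcal/mol; these numbers leave aside how near the harmonic treatment comes to the truth.

For this pair the gap's move is 0.2 kcal/mol: within the 0.3 kcal/mol of eight in ten; the order of the two is called in electronic energy and too close to call in the zero-point-corrected energy.

How often such an estimate holds was counted on some computed cases of the class; for further cases it may hold less often.

On the same geometries the more reliable ωB97M-V/def2-TZVP gives electronic barriers of 30.1 kcal/mol for the 4-methoxyphenyl member and 29.8 kcal/mol for the 3-furyl member.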